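The forecaster thought of silicon at once. The drawing in front of it was `C[N:4]([C:3](c1ccc([N+](=O)[O-])cc1)=[O:7])[SiH:9](C)C>>C/[N:4]=[C:3](\c1ccc([N+](=O)[O-])cc1)[O:7][SiH:9](C)C`. As drawn, from left to right, this step is a 1,3-shift of a silyl group from nitrogen to oxygen.

What does the drawing itself say? On the left Si9 is bonded to N4, and N4 to C3, which carries O7 as a carbonyl oxygen and also a para-nitrophenyl ring. On the right Si9 is bonded to O7, and C3 is doubly bonded to N4. So Si9-O7 forms and Si9-N4 breaks, N4-C3 gains double-bond character and C3-O7 drops to a single bond. The methyl group on N4, the hydrogen and two methyl groups on Si9, and the nitro group stay attached as they are.

What should the saddle point look like? The forecaster pictured a closed ring through N4, C3, O7 and Si9. Silicon would be roughly pentacoordinate there, with the departing nitrogen and the arriving oxygen in axial-like positions.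

How hard should that be to reach? The forecaster reasoned that silicon would tolerate such a hypervalent arrangement fairly well. It argued that the tight angles at C3 and Si9 would still cost real energy. The para-nitro group should make O7 less basic toward silicon, and it should also tie the lone pair of N4 further into the amide; the forecaster judged that these effects would largely offset. The forecaster assumed that the compact silyl group would ask for little room in the ring. From these considerations the barrier was thought to be a definite, moderate cost.

And the two partial bonds? The forecaster expected Si9-N4 to be stretched from a normal single bond. It expected Si9-O7 to be slightly longer than a normal one. The forecaster thought that the two partial bonds would be of similar extent.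

Where on the path should the saddle point lie? The forecaster assumed that reactant and product would be of comparable stability. It reasoned that silicon would share itself nearly equally between the two heteroatoms, and that the transition state would therefore lie centrally.

How high is the climb in the calculation? The level is PBE0-D3(BJ)/def2-TZVP//B3LYP-D3(BJ)/def2-SVP in the gas phase and the energies are given in electronic energy, unless something else is named; a barrier is counted from the reactant at its lowest located minimum. The two ends of the path are set apart by a reaction energy in electronic energy between the separate, relaxed molecules of the two sides at PBE0-D3(BJ)/def2-TZVP//B3LYP-D3(BJ)/def2-SVP in the gas phase that comes to 2.7 kcal/mol. The climb from the left side comes out as a 13.2 kcal/mol barrier in electronic energy above the reactant at its lowest located minimum at PBE0-D3(BJ)/def2-TZVP//B3LYP-D3(BJ)/def2-SVP in the gas phase. The blind forecast of 24.0 kcal/mol for the barrier in electronic energy above the reactant at its lowest located minimum at PBE0-D3(BJ)/def2-TZVP//B3LYP-D3(BJ)/def2-SVP in the gas phase came out 10.8 kcal/mol too high.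

What happens to the bond that breaks? The path sets out with Si9-N4 measuring 1.81 Å at the reactant end of the path. The optimised saddle point shows Si9-N4 measuring 2.02 Å at the transition state. The forecast of 2.05 Å for Si9-N4 came out 0.03 Å too long, which counts as a hit.

What of the bond on the oxygen side? The same saddle point shows Si9-O7 measuring 2.00 Å. The forecast of 1.95 Å for Si9-O7 came out 0.05 Å too short, which counts as a hit. The path closes with Si9-O7 measuring 1.73 Å at the product end of the path.

How is charge shared among the three atoms around the moving group? The bond orders are of Wiberg's kind, in the IAO basis and the charges are IAO charges, at B3LYP-D3(BJ)/def2-SVP. For the silicon the calculation pairs Si9 with a charge of 1.05 e at the reactant end of the path with Si9 with a charge of 1.08 e at the transition state. The departing nitrogen appears as N4 with a charge of -0.43 e at the reactant end of the path and N4 with a charge of -0.35 e at the transition state. The arriving oxygen appears as O7 with a charge of -0.48 e at the reactant end of the path and O7 with a charge of -0.53 e at the transition state.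

What do the bonds of the ring carry at the saddle point? The two bonds to silicon show an Si9-O7 bond order of 0.40 and an Si9-N4 bond order of 0.46. The two bonds to C3 within the ring show an N4-C3 bond order of 1.50 and a C3-O7 bond order of 1.31.

Last comes the position of the saddle point on the path. The path runs in one stage. Si9-O7 stands at 54% of its change in bond order at the transition state, and Si9-N4 stands at 41% of its change in bond order. The two forming and breaking bonds have made 48% of their change in bond order on average. The blind forecast that the transition state would be central holds: this is a central transition state.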